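On seeing `Fc1c(F)c(F)c([N:3]=[N+:5]=[N-:4])c(F)c1F.CC(=O)N[C:2](C)=[CH2:7]>>CC(=O)N[C@@:2]1(C)[N:4]=[N:5][N:3](c2c(F)c(F)c(F)c(F)c2F)[CH2:7]1`, the forecaster reasoned that the two molecules would be matched in electronic terms. As drawn, from left to right, this step is a 1,3-dipolar cycloaddition of an azide to an alkene. Partner A is `[N-:4]=[N+:5]=[N:3]c1c(F)c(F)c(F)c(F)c1F`, which bears N3, N4 and N5, and partner B is `[CH2:7]=[C:2](C)NC(C)=O`, which bears C2 and C7. N3 is the azide nitrogen bonded to the pentafluorophenyl ring, N4 is the terminal nitrogen and N5 is the central one. C2 carries the methyl group and the acetamido nitrogen, and C7 is the methylene end of the double bond. As drawn, N3-C7 and N4-C2 form, and the atoms C2, N4, N5, N3 and C7 make up a new five-membered ring.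

The forecaster reasoned that the pentafluorophenyl group would drain electron density from the azide and lower its accepting orbital. It reasoned that the acetamido group on C2 would push lone pair density into the alkene and make C7 the nucleophilic carbon. The forecaster concluded that the main interaction should run between C7 and the azide. N3-C7 was expected to be the more developed of the two new bonds at the transition state. The forecaster expected N4-C2 to trail, with the groups on C2 hindering approach there. On lengths, the forecaster expected N3-C7 to be clearly shorter than N4-C2. The forecaster thought the amide nitrogen a weaker donor than an amine nitrogen, with its lone pair shared with the carbonyl. That should leave the alkene less activated. The forecaster reasoned that the electron-poor aryl azide should make up a good deal of this, and it thought the barrier above a preformed complex a matter of that balance. The forecaster reasoned that the forming bonds should still be long relative to their final lengths in a step that releases energy, and it judged the transition state to be central.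

Now to the calculation. The setting, unless another is named: electronic energy, ωB97M-V/def2-TZVP//B3LYP-D3(BJ)/def2-SVP, the gas phase, with a barrier measured from the complex of the two partners. Of the two pairings of frontier orbitals, the gap from the HOMO of partner A to the LUMO of partner B at B3LYP-D3(BJ)/def2-SVP, 6.9 eV, is larger than the gap from the HOMO of partner B to the LUMO of partner A at B3LYP-D3(BJ)/def2-SVP, 4.4 eV. The stationary point between the two ends of the path has a single imaginary frequency of 404i cm-1, and the path runs in one stage. The step as a whole carries a reaction energy of -22.7 kcal/mol at ωB97M-V/def2-TZVP//B3LYP-D3(BJ)/def2-SVP in the gas phase, in electronic energy, between the minima at the two ends of the path. The climb comes out as a 26.8 kcal/mol barrier at ωB97M-V/def2-TZVP//B3LYP-D3(BJ)/def2-SVP in the gas phase, in electronic energy, above the complex of the two partners. The blind forecast of 17.0 kcal/mol for the barrier in electronic energy above the complex of the two partners at ωB97M-V/def2-TZVP//B3LYP-D3(BJ)/def2-SVP in the gas phase turned out 9.8 kcal/mol too low.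

The geometry comes next. The optimised structure has N3-C7 at 2.09 Å at the transition state. The forecast of 2.05 Å for N3-C7 turned out 0.04 Å too short, which counts as a hit. The other forming bond stands at N4-C2 at 2.17 Å. The forecast of 2.45 Å for N4-C2 turned out 0.28 Å too long. For comparison, the finished ring has N3-C7 at 1.46 Å at the product end of the path and N4-C2 at 1.50 Å.

How far have the bonds come at the saddle point? Bond orders are Wiberg bond orders in the IAO basis and charges are IAO charges, at B3LYP-D3(BJ)/def2-SVP. The forming bonds carry a bond order of 0.36 for N3-C7 at the transition state and a bond order of 0.33 for N4-C2. Inside the two partners the calculation has a bond order of 1.32 for N3-N5, a bond order of 1.44 for C7-C2 and a bond order of 2.11 for N4-N5. The pair of forming bonds comes with a synchronicity of 0.96 at the transition state, and at the transition state, N3-C7 and N4-C2 are about equally far along. In the motion across the saddle point, of the stretching of the two forming bonds in the imaginary mode, N3-C7 makes up 48%. N3-C7 has covered 38% of the way to its product bond order at the transition state, and N4-C2 has covered 35% of the way to its product bond order. On average the two forming bonds stand at 36% of their change in bond order. On the look of the transition state, the blind forecast that the transition state would be central does not hold: the transition state is early.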